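`CO[C:7]([CH:6]=[CH2:9])=[CH2:5].C1CC[C:4](=[S:8])C1>>CO[C:7]1=[CH:6][CH2:9][C:4]2(CCCC2)[S:8][CH2:5]1`

`O=C[C:7]([CH:6]=[CH2:9])=[CH2:5].C1CC[C:4](=[S:8])C1>>O=C[C:7]1=[CH:6][CH2:9][C:4]2(CCCC2)[S:8][CH2:5]1`

The two reactions drawn here belong to one class: read from left to right, each is a hetero-Diels-Alder reaction of a diene with a thiocarbonyl compound.

Same in the methoxy member and the formyl member: the partner is cyclopentanethione, a five-membered carbon ring in which C4 carries a double bond to S8. The diene is a four-carbon chain running C5, C7, C6, C9, with double bonds at C7-C5 and C9-C6. The reacting atoms are also shared, so I'll tell this once. Two bonds form: C9-C4 joins one diene end to the thione carbon, and C5-S8 joins the other diene end to sulfur. Nothing breaks outright. C4-S8 drops to a single bond, C7-C5 drops to a single bond, and C9-C6 drops to a single bond, while C6-C7 rises to a double bond.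

The one change is the group on C7. The methoxy member has an oxygen there, bearing a methyl; the formyl member has an aldehyde carbon, attached through that carbon. C7 is an inner diene carbon and forms neither new bond. Its neighbour C5 forms C5-S8, so the group sits next to a bond-forming atom. Each product has a six-membered ring of C7, C6, C9, C4, S8 and C5, with the group on C7. C4 is a spiro centre shared with the cyclopentane ring.

At 1.0 kcal/mol or less a gap counts as too close to call; electronic energy and the level B3LYP-D3(BJ)/def2-SVP apply to every barrier here; both members' barriers are counted from the separated molecules; one set of geometries, from the gas phase, serves both media.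

The methoxy member's barrier stands at 11.5 kcal/mol and the formyl member's at 6.0 kcal/mol in the gas phase: the two lie 5.5 kcal/mol apart, and the formyl member has the lower barrier.

The barriers in a conductor-like polarizable continuum model of toluene are 12.1 kcal/mol for the methoxy member and 6.5 kcal/mol for the formyl member: the two lie 5.6 kcal/mol apart, and the formyl member has the lower barrier.

With the change of medium the methoxy member's barrier moves by +0.6 kcal/mol and the formyl member's by +0.5 kcal/mol; taken as the formyl member's barrier less the methoxy member's, the gap is -5.5 kcal/mol in the gas phase and -5.6 kcal/mol in the conductor-like model of toluene, a move of 0.1 kcal/mol.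

For the 80 pairs counted in this class, which 107 reactions make up, the same change of medium moves a barrier by 0.4 kcal/mol in the median and a pair's gap by 0.2 kcal/mol, sizes without sign; eight of ten gaps move by 0.4 kcal/mol or less; where the gap is called in the gas phase, in 57 pairs, the order holds in the conductor-like model of toluene in 57, turns in none and is too close to call in none; the class's count takes in this pair too.

Turning to a further pair of the class, the gap in the conductor-like model of toluene is usually found within 0.4 kcal/mol of the gap in the gas phase; a barrier by itself moves by 0.4 kcal/mol in the median, at least twice as far as a gap (0.2 kcal/mol); these numbers leave aside how near the continuum model comes to the truth.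

For this pair the gap's move is 0.1 kcal/mol: within the 0.4 kcal/mol that covers eight cases of ten; the pair's order holds: the formyl member has the lower barrier in the gas phase and in the conductor-like model of toluene.

How often such an estimate holds was counted on some computed cases of the class; for further cases it may hold less often.

B3LYP-D3(BJ)/def2-SVP puts the gas-phase barriers too low: on the same geometries ωB97M-V/def2-TZVP gives 18.5 kcal/mol for the methoxy member and 12.7 kcal/mol for the formyl member.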